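`CC[C:3]1=[CH:8][S:5][C:9](C)(C)[CH:6]=[CH:2]1>>CC/[C:3]([CH:8]=[S:5])=[CH:2]/[CH:6]=[C:9](C)C`

`C[C:9]1(C)[CH:6]=[CH:2][C:3](c2ccc([N+](=O)[O-])cc2)=[CH:8][S:5]1>>C[C:9](C)=[CH:6]/[CH:2]=[C:3](/c1ccc([N+](=O)[O-])cc1)[CH:8]=[S:5]`

The two reactions shown share their class: either one, taken from left to right as drawn, is a six-electron ring opening of a 2H-thiopyran, in which the bond from sulfur to the saturated ring carbon breaks, to an open-chain thiocarbonyl compound with a cis middle double bond.

The ethyl member and the 4-nitrophenyl member share one frame: on the left-hand side of each stands a six-membered ring of S5, C8, C3, C2, C6 and C9, with two methyl groups on C9. In that ring, C3-C8 and C6-C2 are drawn as double bonds, and S5 is bonded to C8 and C9. On the right-hand side of each stands an open chain in which S5 is a terminal atom, bonded to C8 alone, and the atoms run in the sequence C8, C3, C2, C6, C9. The bond that is gone is S5-C9, and no bond joins two atoms that were unconnected on the left-hand side. S5-C8 rises to a double bond, as do C9-C6 and C2-C3. C3-C8 drops to a single bond, and so does C6-C2. The one group that is changed stands on C3: an ethyl group in the ethyl member, a 4-nitrophenyl group in the 4-nitrophenyl member. It sits on an atom whose bonds change. On the left-hand side, C3 is a ring atom two bonds from S5 and three from C9. On the right-hand side, the same group stands on a chain carbon double-bonded to C2 and single-bonded to C8, the carbon that carries S5.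

A reaction energy is, for both members, the difference between the reactant and the product, each at its lowest located minimum, left-hand side subtracted from right-hand side; in the solvent model no structure is relaxed again: reactants and products stand as optimised in the gas phase; a difference of 1.0 kcal/mol or less is too close to call; above that, the lower reaction energy is the more negative or less positive one; only the medium changes; the reaction energies stay electronic and at B3LYP-D3(BJ)/def2-SVP.

For the reaction energy in the gas phase the calculation returns 10.5 kcal/mol for the ethyl member and 13.7 kcal/mol for the 4-nitrophenyl member: a difference of 3.2 kcal/mol, and the ethyl member lies lower.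

In a conductor-like polarizable continuum model of toluene the reaction energy of the ethyl member is 9.6 kcal/mol and that of the 4-nitrophenyl member 12.6 kcal/mol: the ethyl member is lower in reaction energy by 3.0 kcal/mol.

Subtracting the ethyl member's reaction energy from the 4-nitrophenyl member's gives the energy of a formal exchange: the 4-nitrophenyl member's reaction forwards, the ethyl member's backwards.

Putting the conductor-like model of toluene in place of the gas phase shifts the ethyl member's reaction energy by -0.9 kcal/mol and the 4-nitrophenyl member's by -1.1 kcal/mol; the difference between the two changes by 0.2 kcal/mol, from +3.2 kcal/mol to +3.0 kcal/mol.

For this class the count runs over 222 pairs, which draw on 205 reactions: signs aside, the median is 0.7 kcal/mol for a reaction energy's shift and 0.3 kcal/mol for a difference's change, and 0.6 kcal/mol bounds the change in eight pairs out of ten; a lower member is named in the gas phase in 181 pairs; in the conductor-like model of toluene that member stays lower in 177, gives way in none, and the call is too close in 4; this pair is part of that count.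

Looking ahead to the next pair of this class, estimate the difference in the conductor-like model of toluene by the one in the gas phase; eight times out of ten the two lie within 0.6 kcal/mol; the ranking is kept in 177 of 181 ranked pairs; the 0.3 kcal/mol of a difference compares with 0.7 kcal/mol for a reaction energy on its own: at least double; what is measured is the change of medium, not the error of the continuum model.

In this pair the difference changes by 0.2 kcal/mol, within the rule's 0.6 kcal/mol; the ranking is the same both times: the ethyl member lies lower in the gas phase and in the conductor-like model of toluene.

How often such an estimate holds was counted on some computed cases of the class; for further cases it may hold less often.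

On the same geometries the more reliable ωB97M-V/def2-TZVP gives gas-phase reaction energies of +17.5 kcal/mol for the ethyl member and +19.6 kcal/mol for the 4-nitrophenyl member.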